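How does `C=[C:9]([C:8]#N)/[CH:3]=[N:5]/C>>C=[C:9]=[CH:3][N:5](C)[C:8]#N` run along its path, and how high is the climb?

Let us begin with what the drawing tells us. C9 carries a methylene end, the cyano group through C8, and C3. C3 is doubly bonded to N5, and N5 bears a methyl group. On the other side of the arrow, C8 sits on N5, which keeps its methyl group and its link to C3. C9 is now the central carbon of an allene, with double bonds to the methylene end and to C3. The cyano group keeps its triple bond in both structures. Four bonds are involved: N5-C8 forms, C9-C8 breaks, C9-C3 rises to a double bond, and C3-N5 drops to a single bond. At the transition state the reacting atoms form a ring of four atoms.

Before any numbers, consider what a forecaster might make of these structures. The forecaster expected the product to lie above the reactant, and it concluded that the transition state should be late. It reasoned that C8 would have to pull away from C9 before it could swing over to N5, so C9-C8 should change before N5-C8. The forecaster pictured one continuous motion and expected a single stage. It reasoned that the tight bridging geometry would make the shift costly and that the nitrogen end would ease the cost.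

Now to the calculation. From here on, energies are given in electronic energy at B3LYP-D3(BJ)/def2-SVP in the gas phase, unless something else is named, and a barrier is counted from the minimum at the reactant end of the path. Also, by bond order is meant the Wiberg bond order in the IAO basis, by charge the IAO charge.

Watch N5-C8 and C9-C8. At 2% of the stretch of the path in which the bonds change the electronic energy at B3LYP-D3(BJ)/def2-SVP in the gas phase is 33.3 kcal/mol above the minimum at the reactant end of the path, with N5-C8 at 2.12 Å (bond order 0.10), C9-C8 at 1.48 Å (1.04).

Now look again at the same two bonds, N5-C8 and C9-C8. At 51% of that stretch the energy is 63.8 kcal/mol, with N5-C8 at 1.56 Å (bond order 0.70), C9-C8 at 1.69 Å (0.78).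

The point at 51% of that stretch is not the path's end: its energy stands 39.3 kcal/mol above the minimum at the product end of the path. The calculation gives a reaction energy of 24.5 kcal/mol in electronic energy between the minima at the two ends of the path at B3LYP-D3(BJ)/def2-SVP in the gas phase.

Where does the transition state lie? The transition state comes at 68% of the stretch of the path in which the bonds change. As for that position, the blind forecast that the transition state would be late holds: judged by how far the bond changes have come, the transition state is late.

How high does that saddle point stand? The calculation finds a barrier in electronic energy above the minimum at the reactant end of the path at B3LYP-D3(BJ)/def2-SVP in the gas phase that comes to 69.3 kcal/mol. Beside it stands a barrier in electronic energy above the minimum at the reactant end of the path at ωB97M-V/def2-TZVP//B3LYP-D3(BJ)/def2-SVP in the gas phase that comes to 75.1 kcal/mol. The blind forecast of 39.0 kcal/mol for the barrier in electronic energy above the minimum at the reactant end of the path at B3LYP-D3(BJ)/def2-SVP in the gas phase was 30.3 kcal/mol too low.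

Do N5-C8 and C9-C8 change together or one after the other? N5-C8 is half changed at 44% of the stretch of the path in which the bonds change, while C9-C8 is half changed at 66% of that stretch. The blind forecast that C9-C8 would change before N5-C8 along the path does not hold: along the path N5-C8 changes before C9-C8.

Now the shape of the path as a whole. The forecast that the path would run in one stage holds: the path has a single stage.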